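`[H]/[N:1]=[CH:7]/CC.C=[C:2](C)[CH2:9][OH:5]`

Which bonds have to be made and broken, C2-C7 and H5-N1 made, C9-C2 and O5-H5 broken, in the step `[H]/[N:1]=[CH:7]/CC.C=[C:2](C)[CH2:9][OH:5]>>[O:5]=[CH2:9].C=[C:2](C)[CH:7](CC)[NH2:1]`? The class of this step gathers steps that start from two molecules, drawn from a public data set and recomputed at one level, in each of which, as here, a carbon-carbon bond forms, a hydrogen-nitrogen bond forms, a carbon-carbon bond breaks, a hydrogen-oxygen bond breaks, a carbon-oxygen single bond becomes a double bond and a carbon-nitrogen double bond becomes a single bond. The sorting looks at the changing bonds and at which of them share an atom, at nothing beyond in the molecules; the members hold up to 10 non-hydrogen atoms.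

The first molecule, `[H]/[N:1]=[CH:7]/CC`, is an imine: N1 carries one hydrogen and a double bond to C7, and C7 carries one hydrogen and an ethyl group. The second, `C=[C:2](C)[CH2:9][OH:5]`, is an unsaturated primary alcohol. Its C2 carries a methyl group, a double bond to a terminal methylene and a single bond to C9. C9 is a methylene carbon bonded to the hydroxyl oxygen O5, and O5 holds H5.

At C2, C9-C2 breaks and C2-C7 forms, which joins the carbon skeleton of the alcohol to the imine carbon. At H5, O5-H5 breaks and H5-N1 forms. C9-O5 rises to a double bond. C7-N1 drops to a single bond. At the saddle point the reacting atoms C2, C7, N1, H5, O5 and C9 form a ring of six atoms.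

The products are formaldehyde, `[CH2:9]=[O:5]`, with C9 as its carbon and O5 as its oxygen, and the primary amine `C=[C:2](C)[CH:7]([NH2:1])CC`, in which C7 bears C2, N1, the ethyl group and one hydrogen, and N1 bears two hydrogens, the former H5 among them.

In this class two molecules meet at the saddle point; level, geometries and harmonic frequencies: B3LYP-D3(BJ)/def2-SVP; ideal gases, 298.15 K, 1 atm each; barriers count from the separated molecules. To the electronic barrier are added the changes in zero-point energy and thermal enthalpy and the entropy term, which is minus the temperature times the change in entropy. This step's barrier goes from 42.9 kcal/mol in electronic energy to 55.8 kcal/mol in free energy: by +12.9 kcal/mol. Taken alone the entropy term amounts to +13.8 kcal/mol; joining two freely moving molecules into one unit at the saddle point trades translation and rotation for vibration. +11.1 kcal/mol is the median correction over 129 of the class's steps, and +9.9 kcal/mol to +12.4 kcal/mol holds four in five of them; the step told here lies over that range. For a further step of the class: its electronic barrier plus 11.1 kcal/mol, margin 1.3 kcal/mol: enough in at least four of five counted steps. On this step the rule predicts 54.0 kcal/mol, the calculation finds 55.8 kcal/mol, 1.8 kcal/mol away, outside the margin. With the geometries unchanged, a better level, ωB97M-V/def2-TZVP, gives this step an electronic barrier of 54.8 kcal/mol.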